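I start with what is drawn. One molecule is `C=C[C:6]#[N+:5][O-:4]`. C6 carries a vinyl group and a triple bond to N5, which bears the formal positive charge. O4 sits at the end of the chain with the formal negative charge and no substituent. The partner is `C1CC1[C:7]#[CH:1]`. C7 and C1 share a triple bond. C7 carries the cyclopropyl group. C1 carries only a hydrogen.

Each molecule offers two reacting ends, so two pairings exist. I write down one: `C=C[C:6]#[N+:5][O-:4].C1CC1[C:7]#[CH:1]>>C=C[c:6]1[n:5][o:4][c:7](C2CC2)[cH:1]1`. Here C6-C1 forms and O4-C7 forms. The cyclopropyl-bearing carbon lands on oxygen, so I call this the substituted carbon at oxygen path. Now the other: `C=C[C:6]#[N+:5][O-:4].C1CC1[C:7]#[CH:1]>>C=C[c:6]1[n:5][o:4][cH:1][c:7]1C1CC1`. Here C6-C7 forms and O4-C1 forms. The cyclopropyl-bearing carbon lands on carbon, so this is the substituted carbon at carbon path. Each product closes a ring of five atoms: `C=C[c:6]1[cH:1][c:7](C2CC2)[o:4][n:5]1` and `C=C[c:6]1[n:5][o:4][cH:1][c:7]1C1CC1`. In the first, C1 stands between C6 and C7. In the second, C6 and C7 are direct neighbours.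

What would one expect from the drawings alone? The forecaster reasoned that C1 should carry the larger orbital coefficient for bonding to C6. It judged that C1 would also be the less encumbered end. The forecaster thought that the cyclopropyl group would act as a mild donor and would raise the density at C1. The forecaster expected that a C6-C7 bond would stack two substituents across it and would mismatch the coefficients. It reasoned that the vinyl group would leave the direction of the preference alone. The forecaster expected that the substituted carbon at oxygen path would have the lower barrier. It expected a margin of the customary kind, trimmed by the compact cyclopropyl group.

Now I need energies. Energies are given in electronic energy at ωB97M-V/def2-TZVP//B3LYP-D3(BJ)/def2-SVP in the gas phase and a barrier is counted from the separated molecules, unless something else is named. The two barriers side by side: the blind forecast that the substituted carbon at oxygen path would have the lower barrier holds: the barrier in electronic energy above the separated molecules at ωB97M-V/def2-TZVP//B3LYP-D3(BJ)/def2-SVP in the gas phase on the substituted carbon at carbon path, 17.2 kcal/mol, is higher than that on the substituted carbon at oxygen path, 14.7 kcal/mol. The blind forecast of 2.5 kcal/mol for the gap by which the substituted carbon at oxygen path would lie below the other, both barriers taken in electronic energy above the separated molecules at ωB97M-V/def2-TZVP//B3LYP-D3(BJ)/def2-SVP in the gas phase, came out exactly right, which counts as a hit. The substituted carbon at oxygen path is favoured over the substituted carbon at carbon path, of the paths computed, and the barrier in electronic energy above the separated molecules at ωB97M-V/def2-TZVP//B3LYP-D3(BJ)/def2-SVP in the gas phase of the substituted carbon at oxygen path lies 2.5 kcal/mol below that of the substituted carbon at carbon path.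

Next I look inside the transition states. In each, the reacting atoms form a ring of five atoms. I fix my yardstick for bonds and charges. The bond orders are of Wiberg's kind, in the IAO basis and the charges are IAO charges, at B3LYP-D3(BJ)/def2-SVP. Where do the saddle points sit along the paths? The transition state is early in both paths. I check overall progress and the dipole carbon. The two paths are about the same in the mean share of their change in bond order that the two forming bonds have made and the charge on C6, all at the transition state.

How evenly do the two new bonds grow? The synchronicity at the transition state of the substituted carbon at oxygen path, 0.77, is smaller than that at the transition state of the substituted carbon at carbon path, 0.90. I take the carbon path on its own. C6-C7 and O4-C1 are about equally far along at the transition state of the substituted carbon at carbon path.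

Now the oxygen end. The charge on O4 at the transition state of the substituted carbon at oxygen path, -0.32 e, is more negative than that at the transition state of the substituted carbon at carbon path, -0.29 e.

Then I turn to the two products. The reaction energy in electronic energy between the separate, relaxed molecules of the two sides at ωB97M-V/def2-TZVP//B3LYP-D3(BJ)/def2-SVP in the gas phase on the substituted carbon at oxygen path, -85.2 kcal/mol, is lower than that on the substituted carbon at carbon path, -82.5 kcal/mol.

One last pair of barriers stays open: the barrier in electronic energy above the separated molecules at B3LYP-D3(BJ)/def2-SVP in the gas phase on the substituted carbon at carbon path, 12.9 kcal/mol, is higher than that on the substituted carbon at oxygen path, 10.2 kcal/mol.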